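Drawn side by side, the reaction is `CCc1ccc(Cc2cc([C@@H]3S[C@H](CO)[C@@H](O)[C@H](O)[C@H]3[OH:4])ccc2Cl)cc1.CN(C)c1cc[n+:2]([C:5](C)=O)cc1.CC(C)[C:3](=O)[O-:7]>>CCc1ccc(Cc2cc([C@@H]3S[C@H](CO)[C@@H](O)[C@H](O)[C@H]3[O:4][C:5](C)=O)ccc2Cl)cc1.CC(C)[C:3](=O)[OH:7].CN(C)c1cc[n:2]cc1`. The substrate bears O4 as a hydroxyl oxygen, with H4 on it, on the ring carbon next to the one that carries the aryl group. The acetyl dimethylaminopyridinium has its acetyl carbon C5 bonded to the positively charged ring nitrogen N2. The isobutyrate carries its negative charge on O7, an oxygen of the carboxylate carbon C3. Across the arrow, O4-C5 and H4-O7 form, while C5-N2 and O4-H4 break. The products are the acetylated substrate, isobutyric acid and neutral dimethylaminopyridine.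

In kind, the step is an acyl transfer from an acyl pyridinium ion to an alcohol, with a carboxylate taking the proton.

What might one foresee from the drawing alone? The forecaster was shown the structures, the changing bonds, the method and the questions, but no number. The forecaster pictured the reactants as a tight ion pair in the gas phase. It reasoned that this pairing would steady the reactants, but the acyl pyridinium should remain very electrophilic. The forecaster argued that the carboxylate would be a strong base in the gas phase and that charge annihilation would supply a large driving force. It expected the cost of the barrier to lie in reorganising the ion pair and in bending the acetyl group toward a tetrahedral shape.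

And the transition state? The forecaster reasoned that a neutral hydroxyl group would be a poor nucleophile in the gas phase, so attack should need substantial proton removal. The forecaster thought the carboxylate would be only comparable in basicity to the developing alkoxide-like oxygen. It expected H4 to be shared unevenly, with H4-O7 stretched beyond a normal hydroxyl bond. The forecaster judged that O4-C5 should be longer than a finished ester single bond and should be well developed.

Now the calculation. A neural network potential named OrbMol v2 supplied both geometries and energies. The potential mimics ωB97M-V with def2-TZVPD. A small network taught on like steps at the potential's target DFT level adjusted the electronic energies and left the geometries unchanged. The scale is gas-phase electronic energy, from the path's first minimum; at the reactant end the molecules lie together as a single complex.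

What is the energy of the whole step? The computation returns a reaction energy that comes to -8.9 kcal/mol between the two end minima, the products lying together as one complex.

How high does the barrier lie? This step has a 9.5 kcal/mol barrier, and the blind forecast of 10.5 kcal/mol for the barrier ended up 1.0 kcal/mol too high. One conformer and arrangement of the partners was followed, and a lower one may exist.

What of the bonds that break? The reactant has C5-N2 at 1.47 Å at the path's start and an O4-H4 distance of 1.00 Å in the path's first minimum. The saddle point shows a C5-N2 length of 1.54 Å at the transition state and an O4-H4 distance of 1.26 Å in the transition structure. The bond orders are Wiberg values, computed with GFN2-xTB. The optimised structure shows C5-N2 with a bond order of 0.81 at the saddle point, O4-H4 with a bond order of 0.33 and C3-O7 with a bond order of 1.32.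

Next comes the new bond at the acetyl carbon. The product has O4-C5 measuring 1.38 Å in the path's last minimum, and the saddle point shows O4-C5 measuring 1.91 Å in the transition structure. The guess of 1.70 Å for O4-C5 ended up 0.21 Å too short. The computed structure carries O4-C5 with a bond order of 0.34.

What of the new bond to the proton? The same structure carries H4-O7 with a bond order of 0.50. The product has H4-O7 of length 0.98 Å at the product end, and the saddle point shows an H4-O7 distance of 1.16 Å in the transition structure. The guess of 1.12 Å for H4-O7 proved 0.04 Å too short. Electronic energies hold no zero-point energy, while a hydrogen moves in this step. Not drawn is a hydrogen bond at all three points, from a hydroxyl hydrogen that stays on its atom to an oxygen (one bond from C3). The path ends with the pyridine off the carbon, and a shallow adduct in between cannot be ruled out at the reference level.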